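Notes to self, groups at the reacting atoms as drawn. The alkyne `CC(C)(c1ccoc1)[C:6]#[CH:3]` has two carbons in play: C3 is the terminal one and carries its own hydrogen, and C6 is bound to a carbon that bears two methyl groups and a furan ring. The furan is attached through its beta carbon. The other reactant, `C[S:7][OH:1]`, is a sulfenic acid: S7 carries a methyl group and O1, and O1 carries H1. The product side is one molecule, `CC(C)(c1ccoc1)/[CH:6]=[CH:3]/[S@@:7](C)=[O:1]`. As drawn, from left to right, this step is a syn addition of a sulfenic acid to an alkyne over five centres, giving the vinyl sulfoxide.

C3-S7 is a new bond, joining the terminal alkyne carbon to sulfur. C6-H1 is a new bond as well, and O1-H1 is lost: H1 passes from oxygen to C6. C6-C3 is a triple bond in the alkyne and a double bond in the product. Each of those two carbons carries one hydrogen in the product, C3 also S7, and C6 also the carbon with the two methyl groups and the furan. S7 and that carbon are drawn trans across the double bond. The sulfur-oxygen link, single in the acid, is drawn double in the sulfoxide, and S7 is drawn as a stereocentre bearing methyl, O1 and C3.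

The energies are electronic, in the gas phase; only the level of the energy changes: the geometries are those of B3LYP-D3(BJ)/def2-SVP; each reaction energy is taken between the separate, relaxed molecules of the two sides. From B3LYP-D3(BJ)/def2-SVP to ωB97M-V/def2-TZVP this step's reaction energy goes from -27.4 kcal/mol to -32.5 kcal/mol: a shift of -5.1 kcal/mol. Within the class, over 289 counted steps, the same change of level shifts the reaction energy by -4.4 kcal/mol in the median, by -5.1 kcal/mol to -2.8 kcal/mol in eight of ten; this step is among those counted and lies at the lower end of that span. Given a further step of the class, the estimate of the reaction energy at ωB97M-V/def2-TZVP is the value at B3LYP-D3(BJ)/def2-SVP less 4.4 kcal/mol, with a margin of 1.6 kcal/mol, that span's farthest reach from its median; it is the shift's spread that the margin measures: how near either level comes to the true value is another matter. On this step: -27.4 kcal/mol less 4.4 kcal/mol gives -31.8 kcal/mol, against -32.5 kcal/mol at ωB97M-V/def2-TZVP, 0.7 kcal/mol away, inside the margin.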